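`[Rh+2:4]<-1<-2<-3<-4(<-[c]5(C)[c]1(C)[c]4([c]2([c-]35C)C)C)([O:3]C(C(C)(C)C)=[O:5])<-[n:1]1nc(N(CC)CC)ccc1-c1cccc([cH:6]1)OC>>[Rh+2:4]1<-2<-3<-4<-5(<-[c]6(C)[c]2([c]3(C)[c-]4([c]56C)C)C)(<-[n:1]2nc(N(CC)CC)ccc2-c2cccc([c:6]12)OC)<-[O:3]=C(C(C)(C)C)[OH:5]`

We put our marker on the diethylamino group at the far end and walk inward. That group sits on a carbon of the pyridazine ring, and from that carbon we pass through the first ring nitrogen to N1, which leans on Rh4. We have reached the metal, and we now look at what surrounds it. An arrow in the drawing marks a ligand atom that lends electrons to the metal, and neighbouring carbons with arrows are held side-on as one unit. In the starting complex Rh4 bears pentamethylcyclopentadienyl and pivalate.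

On the board we trace the other branch as well. The ring carbon beside N1 carries a benzene ring, and that benzene ring has a methoxy group on one side. C6 lies between the carbon bearing the methoxy group and the carbon joined to the pyridazine, and H6 sits on C6. O3 is on the metal; O5 hangs from the same carbon as O3, and a tert-butyl group completes that carboxylate.

What happens here is a metalation of an aromatic carbon by rhodium, with the proton passed to a bound carboxylate. By the drawing, Rh4-C6 and H6-O5 form, and C6-H6 breaks. OrbMol v2 (a neural network potential) yielded the energies and coordinates.

The drawing leaves us several questions, and we take them in turn. Has C6 already found the metal before the step begins? At the start C6 touches Rh4, though no bond is drawn. How far has Rh4 travelled toward C6 by the top of the path? At the saddle point Rh4-C6 is 2.20 Å; it is 2.52 Å at the start and 2.04 Å at the end. Where is H6 along the way, and how far has it left C6? C6-H6 is 1.09 Å at the start and 1.31 Å in the transition state. How far has it reached toward O5? H6-O5 is 1.33 Å in the transition structure and 0.99 Å at the end. How straight is its path between the two atoms? The angle C6-H6-O5 measures 168° in the transition state. What happens to O3 meanwhile, as its partner takes the hydrogen? Rh4-O3 comes to 2.10 Å at the saddle, against 2.05 Å at the start and 2.16 Å at the end. And does the pyridazine hold its place on the metal? Rh4-N1 stays at 2.08 Å throughout. What bite does the new ring through Rh4, N1 and C6 take? At the transition state the angle N1-Rh4-C6 is 77°, at the end 78°.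

Now we turn to the energies and write down their footing. OrbMol v2 imitates ωB97M-V/def2-TZVPD, and a small network taught at this level on similar steps corrected its electronic energies. The system holds a single positive charge, and the counterion was left out. Counting starts at the starting form, in gas-phase electronic energy.

On that scale we find a saddle point 7.0 kcal/mol above the start. A single initial conformer lies behind the barrier. The barrier starts from the form with one free carboxylate arm, not from the chelate. The end lies 7.3 kcal/mol below the start. Reading the same diagram from its other side, we get a barrier of 14.3 kcal/mol for the way back. Zero-point energy is missing from the electronic energies, and a hydrogen moves in this step. Here we stop the walk and mark the edges of the board. Only this step of the cycle was calculated.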